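The fluoro member is `Cl[C:2]([CH:3]=[CH2:1])=[CH2:5].COC(=O)[C:4](F)=[CH2:6]>>COC(=O)[C@:4]1(F)[CH2:5][C:2](Cl)=[CH:3][CH2:1][CH2:6]1` and the chloro member is `Cl[C:2]([CH:3]=[CH2:1])=[CH2:5].COC(=O)[C:4](Cl)=[CH2:6]>>COC(=O)[C@:4]1(Cl)[CH2:5][C:2](Cl)=[CH:3][CH2:1][CH2:6]1`.

The two reactions drawn here belong to one class: read from left to right, each is a Diels-Alder reaction.

Both reactions share one diene and one set of bond changes. The diene is a chain of four carbons, C5, C2, C3 and C1, with double bonds C2-C5 and C1-C3 and a chlorine on C2. The partner in each reaction is a methyl ester with a double bond C6-C4, where C6 is a methylene end and C4 carries the ester group. Two bonds form: C1-C6 joins one end of the diene to the methylene end, and C5-C4 joins the other end of the diene to C4. Nothing is drawn as breaking outright. The drawn double bonds C1-C3, C2-C5 and C6-C4 each drop to a single bond, and C3-C2 rises to a double bond. The one group that is changed is the halogen on C4: fluorine in the fluoro member, chlorine in the chloro member. It sits directly on a reacting atom, one that gains a bond, and it stays there in the product. Each product is a cyclohexene, a six-membered ring of C4, C5, C2, C3, C1 and C6, with chlorine on C2 and the ester group and the changed halogen on C4.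

At 1.0 kcal/mol or less a gap counts as too close to call; the energies at both levels rest on the geometries optimised at B3LYP-D3(BJ)/def2-SVP; the two barriers have the same kind of zero: the separated molecules; the numbers compared are electronic energies in the gas phase. At B3LYP-D3(BJ)/def2-SVP the calculation gives 13.0 kcal/mol for the fluoro member and 11.5 kcal/mol for the chloro member: the chloro member has the lower barrier, by 1.5 kcal/mol. At ωB97M-V/def2-TZVP the barrier is 19.4 kcal/mol for the fluoro member and 18.4 kcal/mol for the chloro member; with 1.0 kcal/mol between the two, the barriers are too close to call. The barriers move by +6.4 kcal/mol for the fluoro member and by +6.9 kcal/mol for the chloro member between B3LYP-D3(BJ)/def2-SVP and ωB97M-V/def2-TZVP; taken as the chloro member's barrier less the fluoro member's, the gap is -1.5 kcal/mol at B3LYP-D3(BJ)/def2-SVP and -1.0 kcal/mol at ωB97M-V/def2-TZVP, a move of 0.5 kcal/mol. Among 3,504 counted pairs that 3,747 reactions of the class form, the median size of a barrier's move is 6.8 kcal/mol, that of a gap's move 0.4 kcal/mol; 0.8 kcal/mol or less is the move of eight gaps in ten; among the 2,050 pairs with a called gap at B3LYP-D3(BJ)/def2-SVP the order is the same at ωB97M-V/def2-TZVP for 1,708, the other way round for 3 and too close to call for 339; the count takes in this pair too. When a further pair of the class is taken up, the gap at B3LYP-D3(BJ)/def2-SVP carries over to ωB97M-V/def2-TZVP as it is, within 0.8 kcal/mol in eight cases of ten; a barrier by itself moves by 6.8 kcal/mol in the median, at least twice as far as a gap (0.4 kcal/mol); the 0.8 kcal/mol comes from the spread of the gaps' moves and says nothing of the error of either level. For this pair the gap's move is 0.5 kcal/mol: within the 0.8 kcal/mol that covers eight cases of ten; the chloro member has the lower barrier at B3LYP-D3(BJ)/def2-SVP; at ωB97M-V/def2-TZVP the two are too close to call.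

How often such an estimate holds was counted on some computed cases of the class; for further cases it may hold less often.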